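How high is the barrier for `C(c1[c:6]([Cl:9])c(CCC)nn1C)(=O)NCc1ccc(cc1)C(C)(C)C.c1cc[n-:5]c1>>c1(C(NCc2ccc(C(C)(C)C)cc2)=O)n(nc([c:6]1-[n:5]1cccc1)CCC)C.[Cl-:9]`, and how long are the two changing bonds at the transition state?

Working from the structures alone, the forecaster thought that the ring around C6 lacked any nitro-like group able to hold a negative charge. The drawing shows an attack of an anion at a halogen-bearing aromatic carbon.

Let us read the drawing together. The substrate has a five-membered ring with two adjacent nitrogens, and one of them bears a methyl group. C6 carries Cl9 and stands between the ring carbon with the propyl group and the ring carbon with the carboxamide. The pyrrolide is a second five-membered ring, and its formal negative charge sits on N5. Between the two sides of the drawing, C6-N5 forms and C6-Cl9 breaks, and chlorine appears as chloride.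

Back to the forecaster's reasoning. The forecaster judged the pyrrolide to be a delocalised and weak nucleophile. It reasoned that in the gas phase the anion should bind tightly to the amide hydrogen. To reach C6, N5 would have to weaken that contact. The forecaster reasoned from these points to a figure for the barrier. It also reasoned that a ring poor at carrying charge should make chloride loss accompany bond formation. It pictured C6-Cl9 as stretched and C6-N5 as fairly advanced.

Now let us put energies beside all this. For those, numbers mean gas-phase free energy (1 atm, 298 K, Grimme's treatment of low modes), measured from the complex of both partners. The origin of the geometries and energies is the neural network potential OrbMol v2.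

So how high is it? The computation gives a barrier of 30.5 kcal/mol. The blind forecast of 35.0 kcal/mol for the barrier proved 4.5 kcal/mol too high. For the overall step there is a -33.3 kcal/mol reaction energy, from one end of the path to the other, where the products lie together as one complex. Only one starting conformer and arrangement of the partners was followed.

That brings us to your second question, the geometry. Bond orders (Wiberg) and charges were computed with GFN2-xTB.

Take the carbon-chlorine bond, which gives a C6-Cl9 separation of 1.72 Å in the path's first minimum and C6-Cl9 measuring 1.83 Å in the transition state. The forecast of 2.15 Å for C6-Cl9 turned out 0.32 Å too long. The same bond carries C6-Cl9 with a bond order of 0.84.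

The nitrogen side gives C6-N5 measuring 1.41 Å at the end of the path. Beside that stand C6-N5 with a bond order of 0.43 at the saddle point and C6-N5 measuring 1.90 Å at the saddle point. The forecast of 1.85 Å for C6-N5 ended up 0.05 Å too short. The potential was trained to match ωB97M-V/def2-TZVPD. A correction fitted to DFT on like steps lowered the energy of the saddle point by three tenths of a kcal/mol. The drawing leaves out a hydrogen bond from a hydrogen on nitrogen of the substrate to N5, present at the start.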